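Student: when someone quotes "the barrier" for this step, what exactly are they quoting, and can one saddle point really carry several numbers?

Tutor: It can, and the structures are the place to start. Here is the step as drawn: `[CH:5]#[N+:4][NH-:1].c1csc([C:3]#[CH:9])c1>>c1csc(-[c:3]2[cH:5][n:4][nH:1][cH:9]2)c1`. Look at the alkyne partner. The thiophene ring is bonded to C3, and the other alkyne carbon, C9, carries a hydrogen. Now look at the other partner. C5 and N1 each carry one hydrogen, and N4 stands between them. N4 bears the positive formal charge and N1 the negative one. Two bonds must form, C5-C3 and N1-C9. The product, `c1csc(-c2cn[nH]c2)c1`, has a five-membered ring with two neighbouring nitrogens, and the thiophene ring remains attached to that new ring.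

As drawn, from left to right, this step is a 1,3-dipolar cycloaddition of a nitrile imine to an alkyne.

Two questions are open. How high is the saddle point above the two separated molecules? And how far does that figure move when the structures stay fixed and only the method of evaluating their energy is exchanged?

To answer the first, we need a convention, so let us fix one: what follows is electronic energy at ωB97M-V/def2-TZVP on geometries from B3LYP-D3(BJ)/def2-SVP in the gas phase wherever nothing else is named, with each barrier counted from the separated molecules. The calculation gives the step a barrier in electronic energy above the separated molecules at ωB97M-V/def2-TZVP//B3LYP-D3(BJ)/def2-SVP in the gas phase that comes to 9.7 kcal/mol.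

Now for the second question. Think of the saddle point as one fixed structure, with each method assigning an energy to it. Keeping the structures of the saddle point and of the minima on both sides as B3LYP-D3(BJ)/def2-SVP gave them, the barrier in electronic energy above the separated molecules in the gas phase is 6.5 kcal/mol at B3LYP-D3(BJ)/def2-SVP, 5.4 kcal/mol at B3LYP-D3(BJ)/6-31G(d), 9.1 kcal/mol at B3LYP-D3(BJ)/def2-TZVP, 11.0 kcal/mol at M06-2X/def2-TZVP and 9.7 kcal/mol at ωB97M-V/def2-TZVP.

Three of those figures can also be quoted as shifts from the level that supplied the geometries. Set against B3LYP-D3(BJ)/def2-SVP, B3LYP-D3(BJ)/6-31G(d)//B3LYP-D3(BJ)/def2-SVP lowers the barrier, counted from the separated molecules, by 1.1 kcal/mol, both in electronic energy in the gas phase. Alongside that, set against B3LYP-D3(BJ)/def2-SVP, B3LYP-D3(BJ)/def2-TZVP//B3LYP-D3(BJ)/def2-SVP raises the barrier, counted from the separated molecules, by 2.6 kcal/mol, both in electronic energy in the gas phase. And in the same comparison, set against B3LYP-D3(BJ)/def2-SVP, M06-2X/def2-TZVP//B3LYP-D3(BJ)/def2-SVP raises the barrier, counted from the separated molecules, by 4.5 kcal/mol, both in electronic energy in the gas phase.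

So when you meet a barrier, ask for its kind of energy, its zero, its level and its medium. Last of all, where does the step lead?

The step shows a -107.1 kcal/mol reaction energy in electronic energy between the minima at the two ends of the path at ωB97M-V/def2-TZVP//B3LYP-D3(BJ)/def2-SVP in the gas phase. It also shows a -103.7 kcal/mol reaction energy in electronic energy between the minima at the two ends of the path at B3LYP-D3(BJ)/def2-SVP in the gas phase.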